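In `CCOC(=O)[C:7]#[N+:5][S-:3].CC(C)(C)[C:2]#[CH:1]>>CCOC(=O)[c:7]1[n:5][s:3][c:2](C(C)(C)C)[cH:1]1`, the bonds to make are C7-C1 and S3-C2, and the triple bonds C7-N5 and C1-C2 have to become ring bonds.

The step drawn here, read from left to right, is a 1,3-dipolar cycloaddition of a nitrile sulfide to an alkyne.

The first molecule, `CCOC(=O)[C:7]#[N+:5][S-:3]`, is a short chain of three heavy atoms, C7, N5 and S3, attached to an ethyl ester group. C7 bears the carbonyl carbon of the ester and is joined to N5 by a triple bond. N5 carries the formal positive charge and has two neighbours, C7 and S3. S3 is the end of the chain: N5 is its one neighbour, and it carries the formal negative charge. The ester group is the only substituent on this molecule, and it stands on the carbon end of the chain, with the sulfur end bare.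

The second molecule, `[CH:1]#[C:2]C(C)(C)C`, is a terminal alkyne. C1 is the end carbon and bears one hydrogen. C2 is the inner alkyne carbon and bears a tert-butyl group, attached through that group's quaternary carbon. The triple bond between these two carbons is the only multiple bond in this molecule.

The labels fix how the ends pair up: the ester-bearing C7 meets the hydrogen-bearing C1, and the bare S3 meets the tert-butyl-bearing C2.

In `CCOC(=O)[c:7]1[cH:1][c:2](C(C)(C)C)[s:3][n:5]1`, a five-membered ring is new, and its atoms run C7, N5, S3, C2, C1. C7 now bears the ester group as a ring substituent, C2 bears the tert-butyl group, C1 bears its hydrogen, and N5 and S3 carry no formal charge.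

B3LYP-D3(BJ)/def2-SVP, gas phase, for energies, geometries and harmonic frequencies alike; in this class two molecules meet at the saddle point, and both barriers count from the separated molecules. Zero-point energy is what a molecule's vibrations keep at absolute zero; a barrier takes in its change from starting point to saddle point. This reaction's barrier: 2.5 kcal/mol in electronic energy, 3.0 kcal/mol with zero-point energy; the correction is +0.5 kcal/mol. In the 337 reactions counted for this class the median correction is +0.5 kcal/mol, four in five from +0.3 kcal/mol to +0.8 kcal/mol. A margin of 0.3 kcal/mol around the electronic barrier plus 0.5 kcal/mol took in at least four in five of these reactions: keep it for a further reaction. Here: 3.0 kcal/mol by the sum, 3.0 kcal/mol by the calculation: 0.0 kcal/mol apart, inside the margin.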